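`COc1ccc([C:1]2=[CH:5][S:6][C@@H:8]2C)cc1>>COc1ccc(/[C:1]([CH:5]=[S:6])=[CH:8]\C)cc1`

`C[C@@H:8]1[S:6][CH:5]=[C:1]1CC#N>>C/[CH:8]=[C:1](\CC#N)[CH:5]=[S:6]`

The pair shown is made of two reactions of a single class: each time, from left to right as drawn, a four-electron ring opening of a 2H-thiete.

Both reactions share one core. Each left-hand side is a four-membered ring of three carbon atoms and one sulfur atom, with a methyl group on its saturated carbon. Around that ring, C1 is double-bonded to C5, C5 is bonded to S6, S6 to C8, and C8 back to C1; the methyl group stands on C8. Each right-hand side is an open chain. In the 4-methoxyphenyl member and the cyanomethyl member alike, S6-C8 breaks, S6-C5 rises to a double bond, C1-C8 rises to a double bond, and C5-C1 drops to a single bond. S6 ends the chain, bonded to C5 alone. The one group changed from one member to the other stands on C1: the 4-methoxyphenyl member carries a 4-methoxyphenyl group there, bonded through a ring carbon, and the cyanomethyl member carries a cyanomethyl group, bonded through its methylene carbon. The group sits directly on an atom whose bonds change, on each side: on the left-hand side C1 is a ring atom, and on the right-hand side it is the branch point of the chain, double-bonded to C8 and single-bonded to C5.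

The same structures, optimised at B3LYP-D3(BJ)/def2-SVP, are used for both kinds of energy, and the harmonic frequencies come from that level; lower means more negative or less positive, and a lower member is named only where the two differ by more than 1.0 kcal/mol; the level B3LYP-D3(BJ)/def2-SVP and the gas phase are common to the four reaction energies; right-hand side less left-hand side, taken between the reactant and the product, each at its lowest located minimum: that is either member's reaction energy; free energy is meant at 298.15 K, with each molecule as an ideal gas at 1 atm.

The reaction energies in electronic energy are -4.3 kcal/mol (the 4-methoxyphenyl member) and -9.6 kcal/mol (the cyanomethyl member); the two differ by 5.3 kcal/mol, with the cyanomethyl member the lower.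

The 4-methoxyphenyl member's reaction energy in free energy amounts to -5.4 kcal/mol, the cyanomethyl member's to -10.9 kcal/mol; the cyanomethyl member's reaction energy is the lower of the two, by 5.5 kcal/mol.

On paper, the cyanomethyl member's reaction forwards and the 4-methoxyphenyl member's backwards add up to an exchange, whose energy is the cyanomethyl member's reaction energy less the 4-methoxyphenyl member's.

As the kind of energy changes, the 4-methoxyphenyl member's reaction energy shifts by -1.1 kcal/mol, the cyanomethyl member's by -1.3 kcal/mol; the difference between the two changes by 0.2 kcal/mol, from -5.3 kcal/mol to -5.5 kcal/mol.

From 82 reactions of this class 87 pairs were formed and counted: signs aside, the median is 0.7 kcal/mol for a reaction energy's shift and 0.3 kcal/mol for a difference's change, and 0.7 kcal/mol bounds the change in eight pairs out of ten; a lower member is named in electronic energy in 64 pairs; in free energy that member stays lower in 63, gives way in none, and the call is too close in 1; this pair is one of the pairs counted for the class.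

For one more pair from the class, carry the difference in electronic energy over unchanged; eight times out of ten the difference in free energy lies within 0.7 kcal/mol of that; of the 64 ranked pairs the ranking survives in 63; one reaction energy alone shifts by 0.7 kcal/mol in the median, at least double the 0.3 kcal/mol of a difference; whether the harmonic treatment is right in itself, these counts do not say.

This pair: a change of 0.2 kcal/mol in the difference, within the 0.7 kcal/mol that covers eight pairs in ten; and the cyanomethyl member keeps the lower reaction energy from electronic energy to free energy.

How often such an estimate holds was counted on some computed cases of the class; for further cases it may hold less often.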